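What actually sits on the reacting atoms? The step as drawn is `[CH:9]#[N+:6][NH-:3].C[C:5](C)=[CH:4]C1CCCC1>>C[C:5]1(C)[CH:9]=[N:6][NH:3][C@@H:4]1C1CCCC1`. On the small partner, C9 carries one hydrogen and N3 carries one hydrogen, with the formal positive charge on N6 between them and the formal negative charge on N3. On the alkene, C5 carries two methyl groups, and C4 carries one hydrogen and a cyclopentyl group.

The step drawn here, read from left to right, is a 1,3-dipolar cycloaddition of a nitrile imine to an alkene.

What must change to get from one side to the other? Two bonds form, C9-C5 and N3-C4, and the product holds a new ring of five atoms. C5-C4 drops to a single bond. C9-N6, drawn triple on the left, stands double on the right.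

Where do the structures come from? The saddle point and the minima on both sides were optimised at B3LYP-D3(BJ)/def2-SVP, and at the saddle point the reacting atoms form a ring of five atoms. Every other level named here is a single point on those structures. That leaves open questions for a sceptic. How high is the barrier at each level? What is the reaction energy at each level? And how far does each barrier stand from the one at the level of the geometry?

One convention has to be fixed before any energy is quoted: unless something else is named, an energy here is an electronic energy at B3LYP-D3(BJ)/def2-SVP in the gas phase and a barrier is counted from the separated molecules.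

Start with the climb to the saddle point, where the calculation gives a barrier of 7.4 kcal/mol in electronic energy above the separated molecules at B3LYP-D3(BJ)/def2-SVP in the gas phase. The first single point yields a barrier of 12.3 kcal/mol in electronic energy above the separated molecules at M06-2X/def2-TZVP//B3LYP-D3(BJ)/def2-SVP in the gas phase. The second comes out at a barrier of 10.9 kcal/mol in electronic energy above the separated molecules at ωB97M-V/def2-TZVP//B3LYP-D3(BJ)/def2-SVP in the gas phase. Then there is a barrier of 10.2 kcal/mol in electronic energy above the separated molecules at ωB97X-D/def2-SVP//B3LYP-D3(BJ)/def2-SVP in the gas phase. Changing the basis set on that one brings a barrier of 10.6 kcal/mol in electronic energy above the separated molecules at ωB97X-D/6-311+G(d,p)//B3LYP-D3(BJ)/def2-SVP in the gas phase.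

What of the far end of the path? The step carries a -61.8 kcal/mol reaction energy in electronic energy between the separate, relaxed molecules of the two sides at B3LYP-D3(BJ)/def2-SVP in the gas phase. The first single point gives a -64.9 kcal/mol reaction energy in electronic energy between the separate, relaxed molecules of the two sides at M06-2X/def2-TZVP//B3LYP-D3(BJ)/def2-SVP in the gas phase. Next comes a -68.1 kcal/mol reaction energy in electronic energy between the separate, relaxed molecules of the two sides at ωB97M-V/def2-TZVP//B3LYP-D3(BJ)/def2-SVP in the gas phase. The pair that shares one functional has a -71.5 kcal/mol reaction energy in electronic energy between the separate, relaxed molecules of the two sides at ωB97X-D/def2-SVP//B3LYP-D3(BJ)/def2-SVP in the gas phase, and beside it a -68.7 kcal/mol reaction energy in electronic energy between the separate, relaxed molecules of the two sides at ωB97X-D/6-311+G(d,p)//B3LYP-D3(BJ)/def2-SVP in the gas phase.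

That leaves the third question, taken in the same order of levels. For the first single point, set against B3LYP-D3(BJ)/def2-SVP, M06-2X/def2-TZVP//B3LYP-D3(BJ)/def2-SVP raises the barrier, counted from the separated molecules, by 4.9 kcal/mol; both barriers are in electronic energy in the gas phase. For the second, set against B3LYP-D3(BJ)/def2-SVP, ωB97M-V/def2-TZVP//B3LYP-D3(BJ)/def2-SVP raises the barrier, counted from the separated molecules, by 3.5 kcal/mol; both barriers are in electronic energy in the gas phase. Turning to the pair, set against B3LYP-D3(BJ)/def2-SVP, ωB97X-D/def2-SVP//B3LYP-D3(BJ)/def2-SVP raises the barrier, counted from the separated molecules, by 2.8 kcal/mol; both barriers are in electronic energy in the gas phase. And with the other basis set, set against B3LYP-D3(BJ)/def2-SVP, ωB97X-D/6-311+G(d,p)//B3LYP-D3(BJ)/def2-SVP raises the barrier, counted from the separated molecules, by 3.2 kcal/mol; both barriers are in electronic energy in the gas phase.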